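What can be trusted before any number arrives? Only the drawings. In `[O:5]=[C:8]=CF` a fluorine stands on the carbon next to C8, the central ketene carbon, and C8 carries O5. In `CC[C:1](C)=[C:9]=O` C1 bears an ethyl group and a methyl group, and its neighbour C9 is the central carbon of the second ketene.

What has to happen to reach `CC[C@@:1]1(C)[C:9](=O)[O:5]/[C:8]1=C\F`? C1-C8 forms. C9-O5 forms. C1-C9 drops to a single bond, and C8-O5 drops to a single bond. The drawn product has a four-membered ring of C1, C8, O5 and C9, with the fluorine-bearing carbon double-bonded to C8 outside the ring and the carbonyl oxygen still on C9. As drawn, from left to right, this step is a [2+2] cycloaddition of two ketenes to a 4-alkylidene beta-lactone (the diketene type).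

The saddle point and the minima on both sides were optimised at B3LYP-D3(BJ)/def2-SVP. Every other level named here is a single point on those geometries. A sceptic then has three questions. How high is the saddle point? How much energy separates the two sides? How far does each number depend on the level?

Energies are given in electronic energy at B3LYP-D3(BJ)/def2-SVP in the gas phase, unless something else is named, and a barrier is counted from the separated molecules. For this step the calculation finds a barrier in electronic energy above the separated molecules at B3LYP-D3(BJ)/def2-SVP in the gas phase that comes to 5.1 kcal/mol. Beside it stands a reaction energy in electronic energy between the separate, relaxed molecules of the two sides at B3LYP-D3(BJ)/def2-SVP in the gas phase that comes to -43.4 kcal/mol.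

What does the calculation report when the basis set is exchanged and the functional kept? On those geometries the step shows a barrier in electronic energy above the separated molecules at B3LYP-D3(BJ)/def2-TZVP//B3LYP-D3(BJ)/def2-SVP in the gas phase that comes to 6.8 kcal/mol. Along with it comes a reaction energy in electronic energy between the separate, relaxed molecules of the two sides at B3LYP-D3(BJ)/def2-TZVP//B3LYP-D3(BJ)/def2-SVP in the gas phase that comes to -37.1 kcal/mol. Going from B3LYP-D3(BJ)/def2-SVP to B3LYP-D3(BJ)/def2-TZVP//B3LYP-D3(BJ)/def2-SVP, in electronic energy in the gas phase, raises the barrier, counted from the separated molecules, by 1.7 kcal/mol.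

Two further levels remain to be questioned. What does M06-2X/6-311+G(d,p) report? On the same geometries the step shows a barrier in electronic energy above the separated molecules at M06-2X/6-311+G(d,p)//B3LYP-D3(BJ)/def2-SVP in the gas phase that comes to 5.2 kcal/mol. Along with it comes a reaction energy in electronic energy between the separate, relaxed molecules of the two sides at M06-2X/6-311+G(d,p)//B3LYP-D3(BJ)/def2-SVP in the gas phase that comes to -43.2 kcal/mol. Going from B3LYP-D3(BJ)/def2-SVP to M06-2X/6-311+G(d,p)//B3LYP-D3(BJ)/def2-SVP, in electronic energy in the gas phase, moves the barrier, counted from the separated molecules, by 0.1 kcal/mol, which counts as about the same.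

And what of M06-2X/def2-TZVP, the last one to ask? Here, on those geometries, the step comes out with a barrier in electronic energy above the separated molecules at M06-2X/def2-TZVP//B3LYP-D3(BJ)/def2-SVP in the gas phase that comes to 6.6 kcal/mol. Beside it stands a reaction energy in electronic energy between the separate, relaxed molecules of the two sides at M06-2X/def2-TZVP//B3LYP-D3(BJ)/def2-SVP in the gas phase that comes to -42.6 kcal/mol. Going from B3LYP-D3(BJ)/def2-SVP to M06-2X/def2-TZVP//B3LYP-D3(BJ)/def2-SVP, in electronic energy in the gas phase, raises the barrier, counted from the separated molecules, by 1.5 kcal/mol.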